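`c1cc[n:8]cc1.C[C@H:6](c1ccccc1)[Br:3]`

C6 carries a methyl group, a phenyl ring, a hydrogen and Br3. N8 is the ring nitrogen of `c1ccncc1`, and it bears neither a hydrogen nor a substituent. The drawing sets the two partners in one line: `c1cc[n:8]cc1.C[C@H:6](c1ccccc1)[Br:3]>>C[C@@H:6](c1ccccc1)[n+:8]1ccccc1.[Br-:3]`. The step drawn here, read from left to right, is a Menshutkin-type alkylation of an azine at nitrogen by an alkyl halide. Read from the labels, N8-C6 forms and C6-Br3 breaks, and the right-hand side shows a cation and a bromide anion.

What could one foretell from the structures alone? The forecaster reasoned that a benzylic, secondary C6 would let bond breaking run ahead of bond making. It reasoned that the carbon-bromine bond would change earlier along the coordinate, with the nitrogen-carbon bond tightening afterward. The forecaster expected a late transition state, since the leaving group should by then have gone for the greater part. The forecaster concluded that one saddle with no intermediate would join the two ends. The forecaster argued that benzylic stabilisation and the polar medium would offset the weak nucleophile and the secondary centre in the barrier.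

Each of these is a claim, and a claim wants a number. Energies are given in electronic energy at B3LYP-D3(BJ)/ma-def2-SVP (with p functions on hydrogen) in a conductor-like polarizable continuum model of acetonitrile, unless something else is named, and a barrier is counted from the complex of the two partners; the geometries were optimised in that medium too. By bond order is meant the Wiberg bond order in the IAO basis.

Test the bonds directly: how long are N8-C6 and C6-Br3 near the start of the stretch? At 3% of the stretch of the path in which the bonds change the electronic energy at B3LYP-D3(BJ)/ma-def2-SVP (with p functions on hydrogen) in a conductor-like polarizable continuum model of acetonitrile is 4.6 kcal/mol above the complex of the two partners, with N8-C6 at 2.92 Å (bond order 0.02), C6-Br3 at 2.19 Å (0.78).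

Where, then, does the saddle lie? The transition state lies at 42% of the stretch of the path in which the bonds change. Which of the two bonds has moved further by that point? At the transition state, C6-Br3 is further along than N8-C6.

And how high is the saddle? The calculation arrives at a barrier of 17.1 kcal/mol in electronic energy above the complex of the two partners at ωB97M-V/def2-TZVP//B3LYP-D3(BJ)/ma-def2-SVP (with p functions on hydrogen) in a conductor-like polarizable continuum model of acetonitrile. Beside that figure stands a barrier of 10.3 kcal/mol in electronic energy above the complex of the two partners at B3LYP-D3(BJ)/ma-def2-SVP (with p functions on hydrogen) in a conductor-like polarizable continuum model of acetonitrile. The blind forecast of 21.0 kcal/mol for the barrier in electronic energy above the complex of the two partners at B3LYP-D3(BJ)/ma-def2-SVP (with p functions on hydrogen) in a conductor-like polarizable continuum model of acetonitrile came out 10.7 kcal/mol too high. On the place of the saddle along the way, the blind forecast that the transition state would be late does not hold: judged by how far the bond changes have come at the transition state, 40% on average (under 40% early, over 60% late), the transition state is central; the per cent of the stretch says where it lies on the way, which is another measure.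

What of N8-C6 and C6-Br3 beyond the saddle? At 49% of the stretch of the path in which the bonds change the electronic energy at B3LYP-D3(BJ)/ma-def2-SVP (with p functions on hydrogen) in a conductor-like polarizable continuum model of acetonitrile is 10.1 kcal/mol above the complex of the two partners, with N8-C6 at 2.39 Å (bond order 0.21), C6-Br3 at 2.78 Å (0.25). The point at 49% of that stretch is not the path's end: its energy stands 32.3 kcal/mol above the minimum at the product end of the path. The calculation gives a -22.2 kcal/mol reaction energy in electronic energy between the minima at the two ends of the path at B3LYP-D3(BJ)/ma-def2-SVP (with p functions on hydrogen) in a conductor-like polarizable continuum model of acetonitrile.

Do C6-Br3 and N8-C6 change together, or one after the other? C6-Br3 is half changed at 33% of the stretch of the path in which the bonds change, and N8-C6 is half changed at 70% of that stretch. Concerning the sequence, the blind forecast that C6-Br3 would change before N8-C6 along the path holds: along the path N8-C6 lags behind C6-Br3.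

And the shape of the whole path, with its single saddle or with a second one? The forecast that the path would run in one stage holds: the path runs in one stage.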